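Student: For `O=C(C(F)(F)F)[c:5]1nc[cH:2][n:6][n:8]1.COC(=O)CC[C:7]#[CH:9]>>COC(=O)CC[c:7]1[c:5](C(=O)C(F)(F)F)nc[cH:2][cH:9]1.[N:6]#[N:8]`, which number is "the barrier"?

Tutor: Start with the bonds, read off the labels. C5-C7 forms, C2-C9 forms, C5-N8 breaks and N6-C2 breaks. The ring of `O=C([c:5]1nc[cH:2][n:6][n:8]1)C(F)(F)F` has six atoms, and in the ring of `COC(=O)CC[c:7]1[cH:9][cH:2]cn[c:5]1C(=O)C(F)(F)F` the alkyne carbons C7 and C9 stand where N8 and N6 stood. N6 and N8 stay joined to each other and leave as `N#N`. The trifluoroacetyl group stays on C5, and the chain with the ester group stays on C7.

As drawn, from left to right, this step is a Diels-Alder reaction of a triazine or pyridazine with an alkyne in which dinitrogen leaves in the same kinetic step. From the saddle point the path followed at this level leads down to the aromatic ring and dinitrogen and passes the bicyclic adduct's geometry without stopping at a minimum.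

Your question now has a sharper form. How high is the saddle point above the starting molecules? And how far does that answer move when the kind of energy changes?

We need one convention to start from: the level is ωB97M-V/def2-TZVP//B3LYP-D3(BJ)/def2-SVP in the gas phase, the energies are given in electronic energy and a barrier is counted from the separated molecules, unless something else is named. On that footing the calculation gives a barrier of 19.9 kcal/mol at ωB97M-V/def2-TZVP//B3LYP-D3(BJ)/def2-SVP in the gas phase, in electronic energy, above the separated molecules.

Now go from kind to kind, starting from that bare electronic energy. Zero-point energy comes first, and with it we arrive at a barrier of 20.9 kcal/mol at ωB97M-V/def2-TZVP//B3LYP-D3(BJ)/def2-SVP in the gas phase, in electronic energy with zero-point energy, above the separated molecules. Enthalpy is next, with a barrier of 20.3 kcal/mol at ωB97M-V/def2-TZVP//B3LYP-D3(BJ)/def2-SVP in the gas phase, in enthalpy, above the separated molecules.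

The free energy of activation is the difference in Gibbs free energy between the saddle point and the separated reactants, each taken at a stated temperature and standard state. The harmonic treatment yields a barrier of 35.0 kcal/mol at ωB97M-V/def2-TZVP//B3LYP-D3(BJ)/def2-SVP in the gas phase, in free energy (harmonic, 1 atm), above the separated molecules. Grimme's handling of the low modes brings a barrier of 35.8 kcal/mol at ωB97M-V/def2-TZVP//B3LYP-D3(BJ)/def2-SVP in the gas phase, in free energy (low modes after Grimme, 1 atm), above the separated molecules.

The remaining choice is the standard state, so look at the molar one. For the harmonic treatment, the calculation arrives at a barrier of 33.1 kcal/mol at ωB97M-V/def2-TZVP//B3LYP-D3(BJ)/def2-SVP in the gas phase, in free energy (harmonic, 1 M), above the separated molecules. With the low modes after Grimme, the molar standard state brings a barrier of 33.9 kcal/mol at ωB97M-V/def2-TZVP//B3LYP-D3(BJ)/def2-SVP in the gas phase, in free energy (low modes after Grimme, 1 M), above the separated molecules.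

Each of these numbers belongs to the same saddle point, and each is correct for its own kind of energy. So the barrier is only named once its kind of energy and its zero are named with it.

Where does the step lead?

The step has a -103.3 kcal/mol reaction energy at ωB97M-V/def2-TZVP//B3LYP-D3(BJ)/def2-SVP in the gas phase, in electronic energy, between the minima at the two ends of the path. The calculation also finds a -101.7 kcal/mol reaction energy at B3LYP-D3(BJ)/def2-SVP in the gas phase, in electronic energy, between the minima at the two ends of the path.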